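Two structures stand at the start: the sulfonyl azide `CS(=O)(=O)[N:7]=[N+:9]=[N-:2]` and the nitroalkene `C[C:3](C)=[CH:5][N+](=O)[O-]`. In the azide, the methylsulfonyl group sits on N7, N9 stands in the middle of the three nitrogens with a formal positive charge, and N2 is the bare terminal atom with a formal negative charge. In the alkene, a double bond joins C3 to C5. C3 carries two methyl groups, and C5 carries the nitro group and one hydrogen.

In how many ways can these two molecules join? N7 and N2 are the ends of the nitrogen chain, and C3 and C5 are the ends of the double bond. Each end of the chain can take a bond to one alkene carbon, and that allows two pairings.

On the nitro-bearing carbon at terminal nitrogen path, `CS(=O)(=O)[N:7]=[N+:9]=[N-:2].C[C:3](C)=[CH:5][N+](=O)[O-]>>CS(=O)(=O)[N:7]1[N:9]=[N:2][C@H:5]([N+](=O)[O-])[C:3]1(C)C`, N7-C3 forms and N2-C5 forms, giving `C[C:3]1(C)[C@@H:5]([N+](=O)[O-])[N:2]=[N:9][N:7]1S(C)(=O)=O`. In this ring, N7 with its methylsulfonyl group is bonded to C3 with its two methyl groups, and C5 with its nitro group is bonded to N2.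

On the nitro-bearing carbon at substituted nitrogen path, `CS(=O)(=O)[N:7]=[N+:9]=[N-:2].C[C:3](C)=[CH:5][N+](=O)[O-]>>CS(=O)(=O)[N:7]1[N:9]=[N:2][C:3](C)(C)[C@H:5]1[N+](=O)[O-]`, N7-C5 forms and N2-C3 forms, giving `C[C:3]1(C)[N:2]=[N:9][N:7](S(C)(=O)=O)[C@@H:5]1[N+](=O)[O-]`. In this ring, the nitro group and the methylsulfonyl group stand on the neighbouring ring atoms C5 and N7.

Each product is a five-membered ring of three nitrogens and two carbons. On either path, C3-C5 drops to a single bond, and N7-N9 drops to a single bond.

Throughout, bond orders are Wiberg bond orders in the IAO basis, at B3LYP-D3(BJ)/def2-SVP. Three questions stay open. How far have the new bonds come at each transition state? How high does each barrier stand? What sets the two transition states apart?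

On each path the reacting atoms form a ring of five atoms at the transition state. How far has each new bond come on the terminal nitrogen pairing? In the calculation, N7-C3 has covered 35% of the way to its product bond order at the transition state of the nitro-bearing carbon at terminal nitrogen path, and N2-C5 has covered 36% of the way to its product bond order. Comparing the two bonds directly, N2-C5 and N7-C3 are about equally far along at the transition state of the nitro-bearing carbon at terminal nitrogen path.

The same question goes to the other pairing of atoms. Here the computed saddle point has this picture: N7-C5 has covered 36% of the way to its product bond order at the transition state of the nitro-bearing carbon at substituted nitrogen path, and N2-C3 has covered 45% of the way to its product bond order.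

How high does each barrier stand? Both paths start from the same two molecules. For the energies, unless something else is named, an energy here is an electronic energy at ωB97M-V/def2-TZVP on geometries from B3LYP-D3(BJ)/def2-SVP in the gas phase and a barrier is counted from the separated molecules. In the calculation, from the nitro-bearing carbon at substituted nitrogen path to the nitro-bearing carbon at terminal nitrogen path the barrier in electronic energy above the separated molecules at ωB97M-V/def2-TZVP//B3LYP-D3(BJ)/def2-SVP in the gas phase goes down by 4.3 kcal/mol, from 23.1 kcal/mol to 18.8 kcal/mol. With these two barriers in view, the nitro-bearing carbon at terminal nitrogen path is favoured over the nitro-bearing carbon at substituted nitrogen path, of the paths computed.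

What sets the two transition states apart? The opening question is how far each has travelled along its path. Counting the forming bonds, the mean share of their change in bond order that the two forming bonds have made at the transition state of the nitro-bearing carbon at substituted nitrogen path, 40%, and that at the transition state of the nitro-bearing carbon at terminal nitrogen path, 36%, are about the same. Placing each saddle point on its own path, the transition state of the nitro-bearing carbon at terminal nitrogen path is early, and the transition state of the nitro-bearing carbon at substituted nitrogen path is central.

How evenly do the two new bonds grow on each path? The computed measure for this is the synchronicity, and the synchronicity at the transition state of the nitro-bearing carbon at substituted nitrogen path, 0.89, is smaller than that at the transition state of the nitro-bearing carbon at terminal nitrogen path, 0.98.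

What of the two rings at the far end of each path? For these products, the reaction energy in electronic energy between the separate, relaxed molecules of the two sides at ωB97M-V/def2-TZVP//B3LYP-D3(BJ)/def2-SVP in the gas phase on the nitro-bearing carbon at substituted nitrogen path, -32.7 kcal/mol, is lower than that on the nitro-bearing carbon at terminal nitrogen path, -27.1 kcal/mol.

The same two saddle points appear once more in one further comparison, where the barrier in electronic energy above the separated molecules at B3LYP-D3(BJ)/def2-SVP in the gas phase on the nitro-bearing carbon at terminal nitrogen path, 11.9 kcal/mol, is lower than that on the nitro-bearing carbon at substituted nitrogen path, 14.6 kcal/mol.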